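Question: for the step `C[C:7]#[N+:3][CH2-:8].C[C:2](C)=[CH:4]C1CC1>>C[C:7]1=[N:3][CH2:8][C@@H:4](C2CC2)[C:2]1(C)C`, how high is the barrier and what does the transition state look like?

The forecaster could see the structures, the bonds that change, the level, the medium and what was asked. What it could not see was any number from the calculation. As drawn, from left to right, this step is a 1,3-dipolar cycloaddition of a nitrile ylide to an alkene. Partner A is `[CH2-:8][N+:3]#[C:7]C`, which bears N3, C7 and C8, and partner B is `C[C:2](C)=[CH:4]C1CC1`, which bears C2 and C4. In partner A, a methyl group stands on C7, N3 lies between C7 and C8, and C8 is a methylene end. N3 is drawn with the formal positive charge and C8 with the formal negative one. In partner B, C2 bears two methyl groups, and C4 bears a hydrogen and a cyclopropyl group. Two bonds form, C7-C2 and C8-C4, and C2-C4 drops to a single bond. The drawn product has a five-membered ring that holds a carbon-nitrogen double bond.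

The forecaster reasoned that partner A would be a high-lying, electron-rich dipole that would donate into partner B. It reasoned that an alkene with only alkyl groups would be a poor acceptor, and it thought that this mismatch would keep the barrier from being very low. The forecaster also judged that the intrinsic reactivity of the dipole would work the other way. C8 was thought to be the strongly nucleophilic end of partner A, probably mistakenly, as in such a nitrile ylide that end is usually the nitrile carbon, C7; on the forecaster's premise, C8 should reach for C4, the less substituted carbon of partner B. The forecaster expected C8-C4 to be the more advanced bond at the transition state. C7 would have to approach C2 with its two methyl groups, and the forecaster expected C7-C2 to trail. The forecaster reasoned that a highly reactive dipole and a strongly exothermic ring closure would place the transition state early, with only partial bonding.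

Now to the calculation. Unless something else is named, an energy here is an electronic energy at ωB97M-V/def2-TZVP on geometries from B3LYP-D3(BJ)/def2-SVP in the gas phase and a barrier is counted from the complex of the two partners. The frontier orbitals come next. Partner A enters with the HOMO of partner A at -5.3 eV at B3LYP-D3(BJ)/def2-SVP and the LUMO of partner A at -0.1 eV at B3LYP-D3(BJ)/def2-SVP. Partner B enters with the HOMO of partner B at -6.0 eV at B3LYP-D3(BJ)/def2-SVP and the LUMO of partner B at 0.6 eV at B3LYP-D3(BJ)/def2-SVP. The gap from the HOMO of partner A to the LUMO of partner B at B3LYP-D3(BJ)/def2-SVP, 6.0 eV, and the gap from the HOMO of partner B to the LUMO of partner A at B3LYP-D3(BJ)/def2-SVP, 5.8 eV, are about the same.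

How high is the climb? An initial figure is a 7.3 kcal/mol barrier at B3LYP-D3(BJ)/def2-SVP in the gas phase, in electronic energy, above the separated molecules. The main figure is a 14.8 kcal/mol barrier at ωB97M-V/def2-TZVP//B3LYP-D3(BJ)/def2-SVP in the gas phase, in electronic energy, above the complex of the two partners. The blind forecast of 14.0 kcal/mol for the barrier in electronic energy above the complex of the two partners at ωB97M-V/def2-TZVP//B3LYP-D3(BJ)/def2-SVP in the gas phase was 0.8 kcal/mol too low, which counts as a hit. The step as a whole comes with a reaction energy of -71.1 kcal/mol at ωB97M-V/def2-TZVP//B3LYP-D3(BJ)/def2-SVP in the gas phase, in electronic energy, between the minima at the two ends of the path.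

What does it cost the partners to reach the saddle point? The electronic distortion energy of partner B at B3LYP-D3(BJ)/def2-SVP in the gas phase, 7.3 kcal/mol, is smaller than that of partner A, 11.8 kcal/mol. Against that stands an electronic interaction energy of -11.7 kcal/mol between the two distorted partners at the transition state at B3LYP-D3(BJ)/def2-SVP in the gas phase.

The geometry of the saddle point is the next question. The optimised structure has a C7-C2 distance of 2.40 Å at the transition state. The forecast of 2.55 Å for C7-C2 was 0.15 Å too long, which counts as a hit. For the other new bond it has a C8-C4 distance of 2.51 Å. The forecast of 2.15 Å for C8-C4 was 0.36 Å too short. By these distances, the guess that C8-C4 would be the more advanced bond does not hold. The path ends with a C7-C2 distance of 1.54 Å at the product end of the path and a C8-C4 distance of 1.55 Å.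

How far has the electronic change gone at that point? The charges are IAO charges and the bond orders are of Wiberg's kind, in the IAO basis, at B3LYP-D3(BJ)/def2-SVP. Partner A has given up 0.09 e of charge at the transition state, and partner B has taken up 0.09 e of charge at the transition state. Within the partners, the computed structure has a C2-C4 bond order of 1.60 at the transition state and a C8-N3 bond order of 1.44. Along the path the bonds change in one stage. Between the partners, the bond order of C7-C2 at the transition state, 0.23, and that of C8-C4, 0.23, are about the same. As for the place of the saddle point on the path, on average the two forming bonds stand at 24% of their change in bond order at the transition state. The blind forecast that the transition state would be early holds: the saddle point is early.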